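Right, the groups. One partner is `C/[CH:1]=[CH:2]/[CH:3]=[CH2:9]`: a methyl group sits on C1, one end of the diene, and the other end, C9, is a plain methylene. The other partner is `COC[C:5](C)=[S:4]`: C5 carries a methyl group and a methoxymethyl group, and it is double-bonded to the sulfur atom S4. Now the right-hand side: `COC[C@@:5]1(C)[C@H:1](C)[CH:2]=[CH:3][CH2:9][S:4]1`.

I do the bookkeeping. C1-C5 forms. C9-S4 forms. The product has a six-membered ring holding S4, with C5 and C1 as neighbours in it. C5-S4 drops to a single bond, C1-C2 drops to a single bond, and C3-C9 drops to a single bond. C2-C3 rises to a double bond. That settles the drawing.

As drawn, from left to right, this step is a hetero-Diels-Alder reaction of a diene with a thiocarbonyl compound.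

At the saddle point the reacting atoms form a ring of six atoms, and its shape is exo, with the methoxymethyl group as the reference group.

Now the level. The saddle point and the minima on both sides were optimised at B3LYP-D3(BJ)/def2-SVP. Every other level here is a single point on those geometries. So I have two questions. How high is the barrier at the geometry's own level? What does each other level do to that number?

The setting, unless another is named: electronic energy, B3LYP-D3(BJ)/def2-SVP, the gas phase, with a barrier measured from the separated molecules.

Shifts go down on my page ahead of barriers, one level at a time. I start with the plain hybrid level: from B3LYP-D3(BJ)/def2-SVP to B3LYP/6-31G(d)//B3LYP-D3(BJ)/def2-SVP the barrier, counted from the separated molecules, rises by 12.0 kcal/mol; both barriers are in electronic energy in the gas phase. The next level keeps that basis set and carries the dispersion term: from B3LYP-D3(BJ)/def2-SVP to B3LYP-D3(BJ)/6-31G(d)//B3LYP-D3(BJ)/def2-SVP the barrier, counted from the separated molecules, moves by 0.3 kcal/mol: the two values count as about the same; both barriers are in electronic energy in the gas phase. Then I turn to a different name: from B3LYP-D3(BJ)/def2-SVP to M06-2X/6-311+G(d,p)//B3LYP-D3(BJ)/def2-SVP the barrier, counted from the separated molecules, rises by 3.9 kcal/mol; both barriers are in electronic energy in the gas phase.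

Now the barriers themselves, in the same order. My starting point is a 7.5 kcal/mol barrier at B3LYP-D3(BJ)/def2-SVP in the gas phase, in electronic energy, above the separated molecules. The plain hybrid level comes out with a 19.5 kcal/mol barrier at B3LYP/6-31G(d)//B3LYP-D3(BJ)/def2-SVP in the gas phase, in electronic energy, above the separated molecules. Next stands a 7.8 kcal/mol barrier at B3LYP-D3(BJ)/6-31G(d)//B3LYP-D3(BJ)/def2-SVP in the gas phase, in electronic energy, above the separated molecules. Then comes an 11.4 kcal/mol barrier at M06-2X/6-311+G(d,p)//B3LYP-D3(BJ)/def2-SVP in the gas phase, in electronic energy, above the separated molecules. One further level closes my run, with an 8.5 kcal/mol barrier at PBE0-D3(BJ)/def2-TZVP//B3LYP-D3(BJ)/def2-SVP in the gas phase, in electronic energy, above the separated molecules.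

What about the two ends of the step, product against reactants? I go through the levels once more. I begin with a reaction energy of -36.8 kcal/mol at B3LYP-D3(BJ)/def2-SVP in the gas phase, in electronic energy, between the separate, relaxed molecules of the two sides. The plain hybrid level carries a reaction energy of -24.5 kcal/mol at B3LYP/6-31G(d)//B3LYP-D3(BJ)/def2-SVP in the gas phase, in electronic energy, between the separate, relaxed molecules of the two sides. Next I write down a reaction energy of -35.7 kcal/mol at B3LYP-D3(BJ)/6-31G(d)//B3LYP-D3(BJ)/def2-SVP in the gas phase, in electronic energy, between the separate, relaxed molecules of the two sides. Then comes a reaction energy of -39.3 kcal/mol at M06-2X/6-311+G(d,p)//B3LYP-D3(BJ)/def2-SVP in the gas phase, in electronic energy, between the separate, relaxed molecules of the two sides. The run closes with a reaction energy of -41.3 kcal/mol at PBE0-D3(BJ)/def2-TZVP//B3LYP-D3(BJ)/def2-SVP in the gas phase, in electronic energy, between the separate, relaxed molecules of the two sides.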